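The ring of atoms in which the bonds change appears on the right of this scheme: `CC[C:2](C)=[N+:9]=[N-:7].C[C:5](C)=[S:1]>>CC[C@@:2]1(C)[N:9]=[N:7][C:5](C)(C)[S:1]1`. As drawn, from left to right, this step is a 1,3-dipolar cycloaddition of a diazo compound to a thiocarbonyl group. On the left stand two separate molecules. One is the diazo compound, a chain of three atoms running from C2 through N9 to the end atom N7, drawn with double bonds along it, a formal positive charge on N9 and a formal negative charge on N7. C2 carries one methyl group and one ethyl group. The other molecule is a thioketone, in which C5 bears two methyl groups and a double bond to S1. On the right stands a single molecule, a five-membered ring that runs through C2, N9, N7, C5 and S1 and closes back on C2. Two new bonds belong to this side: C2-S1 forms between the carbon end of the diazo chain and sulfur, and N7-C5 forms between its nitrogen end and the thioketone carbon. C2-N9 drops to a single bond, and S1-C5 drops to a single bond; no bond is gone outright, as drawn. The formal charges on N9 and N7 are absent from the product. C2 and C5 each carry four single bonds on the product side. There C2 is a stereocentre, drawn with one configuration, whereas C5 is none.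
The two reaction energies told here are taken between the separate, relaxed molecules of the two sides, as the product side's energy less the reactant side's; the class is one in which two molecules become one; energies, geometries and harmonic frequencies alike come from B3LYP-D3(BJ)/def2-SVP, gas phase; free energies are for ideal gases at 298.15 K, each species at 1 atm. The correction of this step is +18.8 kcal/mol: its reaction energy is -35.4 kcal/mol in electronic energy and -16.6 kcal/mol in free energy. +16.2 kcal/mol is the entropy term by itself: two freely moving molecules have become one, which trades translation and rotation for vibration; the rest of the correction, +2.6 kcal/mol, is zero-point energy and thermal enthalpy. Across all classes, over 22,021 computed steps in which two molecules become one (none larger than 28 non-hydrogen atoms), +18.1 kcal/mol is the median correction, and from +16.1 kcal/mol to +19.7 kcal/mol lie four in five; so a step of no known class is estimated by its electronic reaction energy plus 18.1 kcal/mol, with 2.0 kcal/mol as the margin. The margin is too narrow for some kinds of joining, though, whose correction is only about 15 kcal/mol. Within the class, over 71 counted steps, the correction has its median at +17.6 kcal/mol; +16.5 kcal/mol to +18.5 kcal/mol holds four of five; this step lies over that range. On a further step of the class the estimate of the reaction energy in free energy is its electronic reaction energy plus 17.6 kcal/mol, give or take 1.1 kcal/mol, as far as that range reaches from the median; both margins are on the correction between the two kinds of energy, neither on the level's own error. On this step the coarser rule gives -17.3 kcal/mol against -16.6 kcal/mol computed: 0.7 kcal/mol apart, inside the coarser rule's margin of 2.0 kcal/mol. By the class's median, -35.4 kcal/mol plus 17.6 kcal/mol, the estimate for this step is -17.8 kcal/mol: a gap of 1.2 kcal/mol to the computed -16.6 kcal/mol, outside the class's margin of 1.1 kcal/mol; on this step the rule by the count of molecules is the closer of the two.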